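`N#C/[CH:8]=[CH:3]/[CH2:6][O:2][CH:5]=[CH2:1]`

What does it take to form C1-C8 and break O2-C6 in `N#C/[CH:8]=[CH:3]/[CH2:6][O:2][CH:5]=[CH2:1]>>N#C[C@@H:8]([CH2:1][CH:5]=[O:2])[CH:3]=[CH2:6]`?

The step drawn here, read from left to right, is a Claisen-type [3,3]-sigmatropic rearrangement of an allyl vinyl or allyl aryl ether, sulfide or amine.

The reactant is an ether. Its oxygen, O2, holds two carbon chains: a vinyl group, with C5 double-bonded to the methylene end C1, and an allyl chain that starts at the methylene C6, runs on to C3 and ends at C8. C3 and C8 share a double bond drawn trans, and C8 carries the cyano group and one hydrogen. The product is an open-chain aldehyde. The new bond C1-C8 joins the vinyl end to the cyano-bearing carbon, and with O2-C6 gone the oxygen keeps only C5. C5-O2 rises to a double bond, the aldehyde group, and C1-C5 drops to a single bond. C6-C3 rises to a double bond, a new vinyl group on C8, and C3-C8 drops to a single bond. C8 is a stereocentre, drawn with one configuration.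

Both levels are run on one set of geometries, from B3LYP-D3(BJ)/def2-SVP; a reaction energy is the difference between the reactant and the product, each at its lowest located minimum; the comparison is of electronic energies in the gas phase. This step's reaction energy is -10.1 kcal/mol at M06-2X/def2-TZVP and -13.2 kcal/mol at ωB97M-V/def2-TZVP, a shift of -3.1 kcal/mol. Within the class, over 2,197 counted steps, shifts run from -3.4 kcal/mol to -1.4 kcal/mol in eight cases of ten, with a median of -2.6 kcal/mol; among those counted, this step lies inside that span. For a further step in this class, take 2.6 kcal/mol off its reaction energy at M06-2X/def2-TZVP to estimate the one at ωB97M-V/def2-TZVP, usually to within 1.2 kcal/mol (how far the span above reaches from its median); the margin tells how well the one level can stand in for the other in this class, not how accurate either is. On this step: -10.1 kcal/mol less 2.6 kcal/mol gives -12.7 kcal/mol, where ωB97M-V/def2-TZVP gives -13.2 kcal/mol, 0.5 kcal/mol away, inside the margin.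

How often such an estimate holds was counted on some computed cases of the class; for further cases it may hold less often.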